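`C[C:6](C)([CH2:2]C(F)F)[N+:8](C)(C)[O-:3]`

H2-O3 has to form, and H2-C2 and C6-N8 have to break, in the step `C[C:6](C)([CH2:2]C(F)F)[N+:8](C)(C)[O-:3]>>C[C:6](C)=[CH:2]C(F)F.C[N:8](C)[OH:3]`. The step drawn here, read from left to right, is a Cope elimination.

Start with the reactant, `C[C:6](C)([CH2:2]C(F)F)[N+:8](C)(C)[O-:3]`. C6 bears two methyl groups and is bonded to C2 and to N8. N8 bears two methyl groups and O3, and it carries a formal positive charge, while O3 carries a formal negative charge. C2 bears H2, a second hydrogen and a difluoromethyl group. Read along the skeleton, O3 is bonded to N8, N8 to C6, C6 to C2 and C2 to H2, so H2 has to pass from C2 to O3 across that chain of atoms.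

Two molecules leave the step. The alkene `C[C:6](C)=[CH:2]C(F)F` holds C2 and C6, and C2-C6 rises to a double bond. The other molecule, `C[N:8](C)[OH:3]`, holds N8, O3 and H2: O3 stays bonded to N8, the former H2 is now bonded to O3, and both formal charges are gone. The difluoromethyl group stays on C2, and the methyl groups stay on C6 and N8.

What remains open lies in the path itself: how the atoms stand on the way, where the transition state lies, how high it stands, and how the bonds keep pace with one another. In the calculation, what follows is electronic energy at B3LYP-D3(BJ)/def2-SVP in the gas phase, with each barrier counted from the minimum at the reactant end of the path, wherever nothing else is named. Bond orders are Wiberg bond orders in the IAO basis. The path has a single stage.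

Look at H2, between C2 and O3, and at the link from C6 to N8: once 50% of the stretch of the path in which the bonds change lies behind, the electronic energy at B3LYP-D3(BJ)/def2-SVP in the gas phase has come to 11.8 kcal/mol above the minimum at the reactant end of the path; H2-O3 measures 1.38 Å (bond order 0.30), H2-C2 measures 1.23 Å (0.60), C6-N8 measures 2.11 Å (0.45).

Where does the transition state lie? The transition state comes at 52% of the stretch of the path in which the bonds change.

And how far have the bond changes come there? Judged by how far the bond changes have come at the transition state, 48% on average (under 40% early, over 60% late), the transition state is central; the per cent of the stretch says where it lies on the way, which is another measure.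

How high does the path climb? The path has a barrier that comes to 12.4 kcal/mol in electronic energy above the minimum at the reactant end of the path at B3LYP-D3(BJ)/def2-SVP in the gas phase. Beside it stands a barrier that comes to 20.5 kcal/mol in electronic energy above the minimum at the reactant end of the path at ωB97M-V/def2-TZVP//B3LYP-D3(BJ)/def2-SVP in the gas phase.

Do H2-C2 and H2-O3 change together or one after the other? Along the path H2-C2 and H2-O3 change together. H2-C2 and H2-O3 are about equally far along at the transition state.

And C6-N8, the other bond that has to break? C6-N8 is half changed at 52% of the stretch of the path in which the bonds change. At the transition state, C6-N8 and H2-C2 are about equally far along.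

Past the transition state, the atoms to read are again H2, O3, C2, C6 and N8. Once 77% of the stretch of the path in which the bonds change lies behind, the electronic energy at B3LYP-D3(BJ)/def2-SVP in the gas phase has come to 3.0 kcal/mol above the minimum at the reactant end of the path; H2-O3 measures 1.00 Å (bond order 0.76), H2-C2 measures 1.81 Å (0.10), C6-N8 measures 2.38 Å (0.14). From the point at 77% of that stretch the energy has 7.9 kcal/mol yet to fall to the minimum at the product end of the path. The step carries a -4.9 kcal/mol reaction energy in electronic energy between the minima at the two ends of the path at B3LYP-D3(BJ)/def2-SVP in the gas phase.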